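`N#CC[N:8]=[N+:4]=[N-:5].COC[C:9](C)=[CH2:2]>>COC[C@:9]1(C)[N:5]=[N:4][N:8](CC#N)[CH2:2]1`

`N#CC[N:8]=[N+:4]=[N-:5].C[C:9](C)=[CH2:2]>>C[C:9]1(C)[N:5]=[N:4][N:8](CC#N)[CH2:2]1`

The two reactions shown share their class: either one, taken from left to right as drawn, is a 1,3-dipolar cycloaddition of an azide to an alkene.

The single change between the two structures is the group on C9: a methoxymethyl group in the methoxymethyl member, a methyl group in the methyl member. The left-hand side of each reaction holds two molecules. One is the azide common to both members, a chain of N8, N4 and N5 in which N8 carries the cyanomethyl group, N4 a positive formal charge and N5 a negative one. The other is an alkene whose double bond C2-C9 joins a methylene end, C2, to C9, which carries a methyl group and the changed group. The right-hand side of each reaction holds one molecule, built on a five-membered ring of C9, N5, N4, N8 and C2. In both members, two bonds form, N8-C2 and N5-C9. C2-C9 drops to a single bond, N8-N4 drops to a single bond, and the formal charges on N4 and N5 are gone. The changed group stands directly on C9, an atom whose bonds change, on each side of each reaction. In the methoxymethyl member, one methylene carbon separates its oxygen from C9.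

One definition serves both members: right-hand side less left-hand side, taken between the separate, relaxed molecules of the two sides; a difference of 1.0 kcal/mol or less is too close to call; above that, the lower reaction energy is the more negative or less positive one; only the level changes; the reaction energies stay electronic and in the gas phase; the same structures, those optimised at B3LYP-D3(BJ)/def2-SVP, are used at both levels.

At B3LYP-D3(BJ)/def2-SVP the reaction energy of the methoxymethyl member is -33.4 kcal/mol and that of the methyl member -31.8 kcal/mol; the two differ by 1.6 kcal/mol, with the methoxymethyl member the lower.

At ωB97M-V/def2-TZVP the methoxymethyl member shows a reaction energy of -35.3 kcal/mol, the methyl member one of -35.1 kcal/mol, 0.2 kcal/mol from each other: no lower member is named.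

On paper, the methyl member's reaction forwards and the methoxymethyl member's backwards add up to an exchange, whose energy is the methyl member's reaction energy less the methoxymethyl member's.

The methoxymethyl member's reaction energy shifts by -1.9 kcal/mol between B3LYP-D3(BJ)/def2-SVP and ωB97M-V/def2-TZVP; the methyl member's shifts by -3.3 kcal/mol; with its sign, the difference is +1.6 kcal/mol before and +0.2 kcal/mol after the change, 1.4 kcal/mol apart.

The count for this class covers 490 pairs built from 505 reactions: a pair's difference changes by a median of 0.4 kcal/mol, against 2.9 kcal/mol for a reaction energy alone, both as sizes; in eight pairs out of ten the change is 0.9 kcal/mol or less; ranking is possible at B3LYP-D3(BJ)/def2-SVP for 350 pairs: at ωB97M-V/def2-TZVP the ranking comes out the same in 297, opposite in 3, too close to call in 50; that count includes this pair.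

In the case of one more pair from this class, carry the difference at B3LYP-D3(BJ)/def2-SVP over unchanged; eight times out of ten the difference at ωB97M-V/def2-TZVP lies within 0.9 kcal/mol of that; the ranking is kept in 297 of 350 ranked pairs; single reaction energies are shifted at least twice as much, 2.9 kcal/mol against 0.4 kcal/mol in the median; whether either level is right in itself, these counts do not say.

This pair: a change of 1.4 kcal/mol in the difference, outside the 0.9 kcal/mol that covers eight pairs in ten; the methoxymethyl member lies lower at B3LYP-D3(BJ)/def2-SVP, while at ωB97M-V/def2-TZVP no lower member can be named.

How often such an estimate holds was counted on some computed cases of the class; for further cases it may hold less often.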